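Reading `C[C:2]#[N+:3][S-:6].COC[C:8](c1ncco1)=[O:4]>>COC[C@@:8]1(c2ncco2)[C:2](C)=[N:3][S:6][O:4]1` for what has to be made and broken, the two new bonds are C2-C8 and S6-O4. The step drawn here, read from left to right, is a 1,3-dipolar cycloaddition of a nitrile sulfide to a carbonyl group. This way round is one of two ways in which these two partners could add; calculation alone does not settle which way such partners take in an experiment.

One partner is a nitrile sulfide: C2 carries a methyl group and is triply bonded to N3, which bears a formal plus charge, and N3 is bonded to S6, which bears a formal minus charge. The other partner is a ketone. Its carbonyl carbon C8 is double-bonded to O4 and carries a methoxymethyl group and an oxazole ring, joined through the ring carbon between the ring nitrogen and the ring oxygen. The product is one neutral molecule with a five-membered ring made of C8, C2, N3, S6 and O4. No bond breaks outright. C8-O4 drops to a single bond. C2-N3 is drawn triple on the left and double in the ring. In the product, C8 has four different groups on it: O4, C2, the methoxymethyl group and the oxazole ring. It is drawn with one defined configuration. C2 now has the methyl group, N3 and C8 as its neighbours, and S6 has N3 and O4.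

One set of geometries, optimised at B3LYP-D3(BJ)/def2-SVP, serves both levels; by reaction energy is meant the difference between the separate, relaxed molecules of the two sides; the energies are electronic, in the gas phase. At B3LYP-D3(BJ)/def2-SVP this step's reaction energy is -15.0 kcal/mol; at ωB97M-V/def2-TZVP it is -25.3 kcal/mol: a shift of -10.3 kcal/mol. For this class (63 counted steps), the median shift is -8.3 kcal/mol, with eight of ten between -10.0 kcal/mol and -6.9 kcal/mol; this step is not among those counted; it lies under that span. With a further step of this class in hand, the class's rule gives that step's reaction energy at ωB97M-V/def2-TZVP as the one at B3LYP-D3(BJ)/def2-SVP less 8.3 kcal/mol, allowing 1.7 kcal/mol, that span's farthest reach from its median; it is the shift's spread that the margin measures: how near either level comes to the true value is another matter. For this step the rule yields -15.0 kcal/mol less 8.3 kcal/mol, that is -23.3 kcal/mol; at ωB97M-V/def2-TZVP the calculation gives -25.3 kcal/mol, 2.0 kcal/mol away, outside the margin.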